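`CN(C)C(=O)[C@:6]1(C)[CH2:7][O:9][C:4]1=O`

Notes to self on one position: the group on C6. Four groups are tried there: dimethylcarbamoyl, difluoromethyl, dimethoxymethyl and trifluoromethyl. The reactants are `CN(C)C(=O)[C@:6]1(C)[CH2:7][O:9][C:4]1=O`, `C[C@]1(C(F)F)COC1=O`, `COC(OC)[C@@]1(C)COC1=O` and `C[C@@]1(C(F)(F)F)COC1=O`.

All four share a four-membered ring holding one oxygen and a carbonyl group. Reading round the ring: C6 is bonded to C7, a methylene; C7 to O9; O9 to C4, the carbonyl carbon; and C4 back to C6. C6 also carries a methyl in every member. The change is the same throughout: C6-C4 breaks, C7-O9 breaks, C6-C7 rises to a double bond and O9-C4 rises to a double bond. The ring comes apart into an alkene and carbon dioxide. Written out for the dimethylcarbamoyl member, that is `CN(C)C(=O)[C@:6]1(C)[CH2:7][O:9][C:4]1=O>>CN(C)C(=O)[C:6](C)=[CH2:7].O=[C:4]=[O:9]`.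

What differs sits directly on C6, the atom that loses C4 and ends up in the alkene. All four groups attach through a carbon, and that carbon is what sorts them as drawn. Difluoromethyl and trifluoromethyl belong together: a carbon bearing fluorine, two atoms in the one and three in the other. Dimethoxymethyl attaches through a carbon bearing two oxygens, each with a methyl of its own. Dimethylcarbamoyl attaches through a carbonyl carbon bonded to a nitrogen with two methyls.

Open questions: how high is the climb for each member, which other quantity changes along with it, and what does the saddle point look like in each?

Convention before any energy. What follows is electronic energy at ωB97M-V/def2-TZVP on geometries from B3LYP-D3(BJ)/def2-SVP in the gas phase wherever nothing else is named, with each barrier counted from the reactant at its lowest located minimum.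

Setting two members side by side, the barrier in electronic energy above the reactant at its lowest located minimum at ωB97M-V/def2-TZVP//B3LYP-D3(BJ)/def2-SVP in the gas phase for the dimethylcarbamoyl member, 44.4 kcal/mol, and that for the difluoromethyl member, 43.7 kcal/mol, are about the same. For the remaining pair, the barrier in electronic energy above the reactant at its lowest located minimum at ωB97M-V/def2-TZVP//B3LYP-D3(BJ)/def2-SVP in the gas phase for the dimethoxymethyl member, 43.0 kcal/mol, is lower than that for the trifluoromethyl member, 44.1 kcal/mol. Over all four members the calculation finds a range of 1.4 kcal/mol between the lowest and the highest value of the barrier in electronic energy above the reactant at its lowest located minimum at ωB97M-V/def2-TZVP//B3LYP-D3(BJ)/def2-SVP in the gas phase in the series.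

Now the other quantities, one at a time. The reaction energy comes up next: each member gives carbon dioxide plus its own alkene, and these alkenes are `C=C(C)C(=O)N(C)C`, `C=C(C)C(F)F`, `C=C(C)C(OC)OC` and `C=C(C)C(F)(F)F`. In rising order of the reaction energy in electronic energy between the separate, relaxed molecules of the two sides at ωB97M-V/def2-TZVP//B3LYP-D3(BJ)/def2-SVP in the gas phase: the trifluoromethyl member, -12.4 kcal/mol, and the difluoromethyl member, -11.6 kcal/mol, about the same; the dimethylcarbamoyl member, -9.8 kcal/mol, and the dimethoxymethyl member, -9.4 kcal/mol, about the same.

On to the geometry of the saddle point. How long is the breaking bond to the carbonyl carbon? In rising order of the length of C6-C4 at the transition state: the dimethoxymethyl member, 1.82 Å, and the difluoromethyl member, 1.84 Å, about the same; the dimethylcarbamoyl member, 1.89 Å, and the trifluoromethyl member, 1.89 Å, about the same.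

The other breaking bond is the next thing to read. The optimised structures have a C7-O9 distance of 2.04 Å at the transition state of the dimethylcarbamoyl member and a C7-O9 distance of 2.07 Å at the transition state of the difluoromethyl member. Alongside these stand a C7-O9 distance of 2.09 Å at the transition state of the dimethoxymethyl member and a C7-O9 distance of 2.02 Å at the transition state of the trifluoromethyl member.

Charges and bond orders come next, with their definition. The charges are IAO charges and the bond orders are of Wiberg's kind, in the IAO basis, at B3LYP-D3(BJ)/def2-SVP.

What charge does the atom carrying the varied group hold at the saddle point? In rising order of the charge on C6 at the transition state: the dimethylcarbamoyl member, -0.15 e, and the trifluoromethyl member, -0.15 e, about the same; the difluoromethyl member, -0.12 e, and the dimethoxymethyl member, -0.10 e, about the same.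

How evenly do the two bonds change? The dimethylcarbamoyl structure comes with a synchronicity of 0.84 at the transition state of the dimethylcarbamoyl member, and the difluoromethyl one with a synchronicity of 0.80 at the transition state of the difluoromethyl member. The remaining two come with a synchronicity of 0.77 at the transition state of the dimethoxymethyl member and a synchronicity of 0.86 at the transition state of the trifluoromethyl member.

Which of the two breaking bonds has come further in each member? At the transition state of the dimethylcarbamoyl member, C6-C4 is less advanced than C7-O9, and at the transition state of the difluoromethyl member, C7-O9 is further along than C6-C4. In the same way, C7-O9 is further along than C6-C4 at the transition state of the dimethoxymethyl member, and at the transition state of the trifluoromethyl member, C7-O9 is further along than C6-C4.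

Where does each saddle point stand on the path? The transition state of the dimethylcarbamoyl member is late, with this progress behind it: on average the two breaking bonds stand at 60% of their change in bond order at the transition state of the dimethylcarbamoyl member. For the others, the transition state of the difluoromethyl member is central, the transition state of the dimethoxymethyl member is central, and the transition state of the trifluoromethyl member is central.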